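`C[C:1]1(C)[CH2:8][N:4](c2c(F)c(F)c(F)c(F)c2F)[C:3]1=O`

What becomes of C1-C3 and C8-N4 in `C[C:1]1(C)[CH2:8][N:4](c2c(F)c(F)c(F)c(F)c2F)[C:3]1=O>>C[C:1](C)=[CH2:8].O=[C:3]=[N:4]c1c(F)c(F)c(F)c(F)c1F`, which other bonds change, and what stands at each reacting atom? The step drawn here, read from left to right, is a [2+2] cycloreversion of a beta-lactam to an alkene and an isocyanate.

C1-C3 and C8-N4 are the two bonds to break, and they share no atom. Both are single bonds of the reactant `C[C:1]1(C)[CH2:8][N:4](c2c(F)c(F)c(F)c(F)c2F)[C:3]1=O`, a lactam with a ring of four atoms, which run C1, C8, N4, C3 around it. C1 is a saturated carbon that bears two methyl groups in addition to its ring bonds, and it has no hydrogen. C8 is a methylene carbon, with two hydrogens. N4 is the amide nitrogen: it is bonded to the ring carbons C3 and C8 and carries a pentafluorophenyl group, in which each of the five aryl carbons not attached to N4 bears a fluorine. C3 is the carbonyl carbon of the lactam, with a double bond to oxygen. No atom carries a formal charge on either side of the reaction.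

The one ring molecule gives two separate molecules. C1-C8 rises to a double bond in the alkene `[CH2:8]=[C:1](C)C`, where C1 bears its two methyl groups and C8 is a methylene end. N4-C3 rises to a double bond in the isocyanate `O=[C:3]=[N:4]c1c(F)c(F)c(F)c(F)c1F`, where C3 now has two double bonds, one to N4 and one to oxygen, and N4 bears the pentafluorophenyl group.

B3LYP-D3(BJ)/def2-SVP for energies, geometries and harmonic frequencies alike, an ideal gas at 298.15 K and 1 atm; in this class one molecule passes through the saddle point, and barriers count from the reactant at its lowest located minimum. Three terms lead from the electronic barrier to the free energy of activation: zero-point energy, thermal enthalpy, and minus the temperature times the entropy, each as a change. This step shows 52.5 kcal/mol as electronic barrier and 49.2 kcal/mol in free energy, hence a correction of -3.3 kcal/mol. Taken alone the entropy term amounts to -0.7 kcal/mol; with one molecule, translation is kept and rotation nearly so, and what changes is vibration. The corrections of 46 counted steps of the class have a median of -3.9 kcal/mol; four fifths lie from -4.8 kcal/mol to -2.3 kcal/mol; the step told here lies inside that range. The electronic barrier of a further step, lowered by 3.9 kcal/mol, estimates the barrier in free energy; the margin, 1.6 kcal/mol, was enough for at least four in five counted steps. Applied here the rule yields 48.6 kcal/mol, the calculation 49.2 kcal/mol; that leaves 0.6 kcal/mol, which is inside the margin.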